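The forecaster had the drawing and no numbers. It could see the structures and which bonds change. It could see no energy, no length and no charge. I start where it started: `N#Cc1ccc([N:5]=[N+:9]=[N-:1])cc1.C[Se][CH:3]=[CH2:4]>>C[Se][C@H:3]1[N:1]=[N:9][N:5](c2ccc(C#N)cc2)[CH2:4]1`. The step drawn here, read from left to right, is a 1,3-dipolar cycloaddition of an azide to an alkene. Partner A is `N#Cc1ccc([N:5]=[N+:9]=[N-:1])cc1`, which bears N1, N5 and N9, and partner B is `[CH2:4]=[CH:3][Se]C`, which bears C3 and C4.

I read the drawing. N1 is the terminal nitrogen of the azide, and N5 carries the cyanophenyl ring. N9 stands between them. C3 carries the selenium, and C4 is the methylene end. The drawing joins N1 to C3 and N5 to C4, so two bonds form. The product is a ring of five atoms.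

Now I follow the reasoning. The forecaster reasoned that the para cyano group would pull density out of the azide and lower its empty orbital. The forecaster reasoned that the methylseleno group would raise the occupied orbital of the alkene and put nucleophilic character on C4. The forecaster expected donation from alkene to azide to lead the interaction, and it thought that this would ease the barrier. The forecaster argued that joining C3 to N1 would place the charge in the forming ring less well, and that this would keep the barrier above that of the most favourable pairing. The forecaster judged that a nucleophilic C4 and an acceptor site at N5 would make N5-C4 the more advanced contact, mistaking N5 for the acceptor end, which in an azide is the terminal nitrogen, N1. N1-C3 was expected to lag behind, so the two contacts should differ in length. Both contacts should still be long at the saddle point, and the forecaster concluded that the transition state would be central.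

I open the calculation and take one contact at a time. The optimised saddle point has N5-C4 measuring 2.13 Å at the transition state. The forecast of 2.15 Å for N5-C4 proved 0.02 Å too long, which counts as a hit. Next comes N1-C3 measuring 2.16 Å. The forecast of 2.35 Å for N1-C3 proved 0.19 Å too long. For scale, the ring closes with N5-C4 measuring 1.46 Å at the product end of the path and N1-C3 measuring 1.47 Å.

Lengths are one measure. I want a second one. The charges are IAO charges and the bond orders are of Wiberg's kind, in the IAO basis, at B3LYP-D3(BJ)/def2-SVP. Inside the two partners I find N5-N9 with a bond order of 1.37 at the transition state, N9-N1 with a bond order of 2.09 and C4-C3 with a bond order of 1.54. How far have the new bonds come? The bond order of N5-C4 at the transition state, 0.34, and that of N1-C3, 0.35, are about the same. On average the two forming bonds stand at 35% of their change in bond order at the transition state. Along the path N1-C3 and N5-C4 change together, and along the path the bonds change in one stage. The blind forecast that the transition state would be central does not hold: this is an early transition state.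

Energies come now. Unless the sentence names something else, read every energy as electronic energy with zero-point energy at ωB97M-V/def2-TZVP on geometries from B3LYP-D3(BJ)/def2-SVP in the gas phase and every barrier as measured from the separated molecules. I begin with the orbitals of the separate partners. The gap from the HOMO of partner A to the LUMO of partner B at B3LYP-D3(BJ)/def2-SVP, 6.8 eV, is larger than the gap from the HOMO of partner B to the LUMO of partner A at B3LYP-D3(BJ)/def2-SVP, 3.6 eV. Then I count charge at the saddle point. Partner B has given up 0.10 e of charge at the transition state, and partner A has taken up 0.10 e of charge at the transition state.

I check the whole step. Between its two ends the calculation has a reaction energy of -27.0 kcal/mol at ωB97M-V/def2-TZVP//B3LYP-D3(BJ)/def2-SVP in the gas phase, in electronic energy with zero-point energy, between the separate, relaxed molecules of the two sides. Then I split the climb into its parts. The 22.2 kcal/mol of electronic energy to distort partner A, the 7.9 kcal/mol of electronic energy to distort partner B and the electronic interaction energy of -15.6 kcal/mol between them add up to the barrier of 14.5 kcal/mol in electronic energy above the separated molecules at B3LYP-D3(BJ)/def2-SVP in the gas phase.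

Last comes the height itself. Level after level on the same structures (the saddle point and the minima on both sides, from B3LYP-D3(BJ)/def2-SVP), the barrier in electronic energy with zero-point energy above the separated molecules in the gas phase reads 15.3 kcal/mol at B3LYP-D3(BJ)/def2-SVP, 19.8 kcal/mol at B3LYP/6-31G(d), 13.2 kcal/mol at B3LYP-D3(BJ)/6-31G(d), 18.7 kcal/mol at B3LYP-D3(BJ)/def2-TZVP and 21.7 kcal/mol at ωB97M-V/def2-TZVP. The blind forecast of 17.0 kcal/mol for the barrier in electronic energy with zero-point energy above the separated molecules at ωB97M-V/def2-TZVP//B3LYP-D3(BJ)/def2-SVP in the gas phase proved 4.7 kcal/mol too low.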